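I take the step as drawn: `[C@H]12C(C)(C[C@@](C)([C@]1([C@@H](C(OC)=O)[C@@H](C[C@@H]2OC(C)=O)C)O)C[OH:4])C.c1[n+:3](cn(c1)C)[C:7](C)=O.[O-:1]C(=O)C>>O(C(=O)C)[C@H]1C[C@H]([C@H](C(OC)=O)[C@@]2(O)[C@@H]1C(C)(C[C@@]2(C[O:4][C:7](=O)C)C)C)C.[OH:1]C(C)=O.c1n(c[n:3]c1)C`. The forecaster reasoned that C7 should be very electrophilic because the leaving group would be a neutral heterocycle. The forecaster was shown the structures, the changing bonds, the method and what was asked, and no number. The drawing shows an acyl transfer from an acyl imidazolium ion to an alcohol, with a carboxylate taking the proton.

I fix the labels now. In the substrate O4 is a hydroxyl oxygen on a methylene group, and H4 is its hydrogen. That methylene stands on a quaternary ring carbon. In the acetyl methylimidazolium C7 is the carbonyl carbon of the acetyl group, bonded to N3 of the ring. The acetate brings O1. O4-C7 forms and H4-O1 forms. C7-N3 breaks and O4-H4 breaks. The acetate carries a negative charge and the acetyl methylimidazolium a positive one. All three products are neutral.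

Back to the forecaster. The forecaster thought the extra methylene would keep O4 reasonably accessible. The forecaster pictured a tightly bound ion pair in the gas phase. It reasoned that strong electrostatic attraction would hold the acetate to the cation. That attraction should raise the barrier, since the partners would have to reorganize so that O4 reached C7 with the acetate staying on H4. Against this the forecaster argued that acetate would be a very strong base in the gas phase. Proton transfer to it should be favourable once O4 began to bond to C7. The forecaster inferred a barrier from these opposing effects.

The lengths came next. The forecaster reasoned that the reactive donor would give a fairly early transition state for the forming carbon-oxygen bond. The forecaster argued that O4 should be substantially bonded all the same, to give a tetrahedral-like carbon at C7. The forecaster reasoned that H4 should be in flight because the strongly basic acetate would pull it early.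

I stop there and turn to the calculation. Gas-phase electronic energy is meant, counted from the starting minimum; at the reactant end the molecules form a single complex. Energies and coordinates come from a neural network potential, OrbMol v2. The potential was fitted to ωB97M-V/def2-TZVPD. A small network taught on like steps at the potential's target DFT level adjusted the electronic energies and left the geometries unchanged.

How large is the barrier? I read a 9.2 kcal/mol barrier. The blind guess of 12.0 kcal/mol for the barrier was 2.8 kcal/mol too high. Next comes a reaction energy of -16.7 kcal/mol, from start to end of the path, with the products still together as one complex. The barrier starts from a single conformer and arrangement of the partners, and a lower one is not ruled out.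

Now the bonds, one at a time. Wiberg bond orders stem from GFN2-xTB.

I begin with the bond that breaks at the ring. The reactant has C7-N3 of length 1.45 Å in the path's first minimum, and the saddle point has C7-N3 measuring 1.51 Å in the transition structure. I note a bond order of 0.83 for C7-N3.

Now the acetate oxygen and the proton. At the saddle point I find H4-O1 measuring 1.19 Å in the transition state, with a bond order of 0.46 for H4-O1. The product has H4-O1 at 0.98 Å in the path's last minimum.

Now the new carbon-oxygen bond. I note a bond order of 0.32 for O4-C7 in the transition structure. The product has O4-C7 at 1.36 Å at the end of the path, and the saddle point has O4-C7 measuring 1.97 Å in the transition structure. The forecast of 1.75 Å for O4-C7 proved 0.22 Å too short.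

One bond remains, the hydroxyl bond. I note a bond order of 0.35 for O4-H4. The reactant has O4-H4 at 0.99 Å at the reactant end of the path, and the saddle point has an O4-H4 separation of 1.23 Å at the transition state. The forecast of 1.15 Å for O4-H4 was 0.08 Å too short. The electronic energies hold no zero-point energy, and a hydrogen moves in this step. A hydrogen bond that is not drawn joins a hydroxyl hydrogen of the substrate that stays on its atom to O1 at the start. At the end of this path the imidazole has left the carbon; a shallow tetrahedral adduct on the way is not ruled out at the reference level.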